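The bonds that change can be read off the labelled reaction `CC(=O)[CH2:3][N+:7]#[C-:2]>>CC(=O)[CH:3]1[CH:2]=[N:7]1`. As drawn, the starting molecule is a methyl ketone whose carbonyl carbon carries a methylene group bonded to the nitrogen of an isocyanide group; the product keeps the acetyl group on a three-membered ring of two carbons and one nitrogen with a carbon-nitrogen double bond. C3-H3 breaks, while C2-H3 forms and C3-C2 forms.

The IAO charges on the named atoms, at B3LYP-D3(BJ)/def2-SVP, in e, each at the reactant end of the path, at the transition state and at the product end: N7 -0.12, -0.23, -0.23; C2 -0.09, -0.09, 0.03; H3 0.18, 0.21, 0.17; C3 -0.20, -0.03, -0.10. N7 is the isocyanide nitrogen, drawn with a formal positive charge in the starting molecule and as the neutral ring nitrogen in the product, and on the way to the transition state N7 has become more negative by 0.11 e: the largest such shift among the named atoms. C3 is the methylene carbon set between the acetyl group and that nitrogen, the atom from which the hydrogen departs, and the largest shift toward positive charge among the named atoms on the way to the transition state is C3's: 0.17 e.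

Once more in the order reactant end of the path, transition state, product end, the bonds that change have these Wiberg orders (IAO basis, at B3LYP-D3(BJ)/def2-SVP): C2-H3 0.03, 0.69, 0.91; C3-C2 0.03, 0.68, 0.97; C3-H3 0.92, 0.19, 0.03; C2-N7 2.63, 1.99, 1.97. A synchronicity of 1 would mean that the bonds that form or break (C2-H3, C3-C2 and C3-H3) have all gone through the same share of their change in bond order at the transition state; it is 0.96, and the bonds that only change their order are not counted in it. At C3 the bond to the migrating hydrogen and the new ring bond to the terminal isocyanide carbon both end. Reactant end of the path, transition state, product end: in that order, the sum of the Wiberg orders of the changing bonds that end at one atom: C3 (C3-C2 and C3-H3): 0.95, 0.87, 1.00, the transition state's neither the lowest nor the highest of the three by as much as 0.10. For the passage of the hydrogen from the methylene carbon to the isocyanide carbon with closure of the ring, the calculation gives a barrier of 61.7 kcal/mol in electronic energy above the minimum at the reactant end of the path at ωB97M-V/def2-TZVP//B3LYP-D3(BJ)/def2-SVP in the gas phase.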